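The forecaster could see the drawn structures and the bonds that change, and it could see no number from the calculation. The reaction before it is `CC[n:6]1[n:3][c:2](C(F)F)[o:4][c:5]1=O>>CC[N-:6][N+:3]#[C:2]C(F)F.O=[C:5]=[O:4]`. The step drawn here, read from left to right, is a loss of carbon dioxide from a 1,3,4-oxadiazol-2(3H)-one to a nitrile imine.

The drawn ring has five atoms: N6, N3, C2, O4 and C5. An ethyl group stands on N6, a difluoromethyl group on C2, and C5 carries a carbonyl oxygen. C2-O4 and N6-C5 must break, so C5 leaves with both oxygens as carbon dioxide. The chain of N6, N3 and C2 stays behind, drawn with a triple bond between N3 and C2, a positive charge on N3 and a negative charge on N6.

What has to be known? How long the two breaking bonds are at the transition state, where that point lies on the path, and how high the barrier is.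

The forecaster reasoned that the ring was stabilised and that the dipole was not. The barrier should pay for that difference. The forecaster thought that the difluoromethyl group would do little to stabilise the positive character developing at C2. It judged that the ethyl group would only mildly stabilise the negative charge building on N6. The forecaster assumed that the carbon-oxygen bond was the weaker of the two ring bonds, and it expected that bond to be the more advanced. Breaking it should let C2 start its triple bond to N3. The forecaster argued that the nitrogen-carbon bond would keep amide-like strength until the carbonyl fragment was nearly free, and it expected that bond to lag. The forecaster reasoned that the ring had to be largely destroyed before carbon dioxide could relax to linearity. It concluded that the transition state would lie toward the product side.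

What is the starting geometry? The calculation begins from a C2-O4 distance of 1.35 Å at the reactant end of the path, beside an N6-C5 distance of 1.38 Å. The saddle point on the way out carries a single imaginary frequency of 334i cm-1, and the path runs in one stage. Of the stretching of the two breaking bonds in the imaginary mode, C2-O4 makes up 65%.

Now the ring oxygen's bond to C2: the optimised structure has a C2-O4 distance of 2.34 Å at the transition state. The forecast of 2.00 Å for C2-O4 is 0.34 Å shorter than the calculated value. The other breaking bond comes out with an N6-C5 distance of 1.72 Å. The forecast of 1.80 Å for N6-C5 is 0.08 Å longer than the calculated value and counts as a hit.

Distances alone leave a question open, and a second measure comes in here: by bond order is meant the Wiberg bond order in the IAO basis, by charge the IAO charge, at B3LYP-D3(BJ)/def2-SVP. The saddle point has C2-O4 with a bond order of 0.16 at the transition state, next to N6-C5 with a bond order of 0.55. Among the bonds that stay, it has C2-N3 with a bond order of 2.13, C5-O4 with a bond order of 1.59 and N3-N6 with a bond order of 1.39. For the ring oxygen the charges are -0.30 e on O4 at the reactant end of the path and then -0.49 e on O4 at the transition state. For the carbon that leaves with it they are 0.53 e on C5 at the reactant end of the path and then 0.58 e on C5 at the transition state.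

Where on the path does this point stand? C2-O4 stands at 85% of its change in bond order, and N6-C5 stands at 52% of its change in bond order. The two breaking bonds have made 69% of their change in bond order on average. The blind forecast that the transition state would be late holds: the transition state is late.

That leaves the energy, the last of the three questions. Unless the sentence names something else, read every energy as free energy (low modes after Grimme, 1 atm) at ωB97X-D/def2-SVP on geometries from B3LYP-D3(BJ)/def2-SVP in the gas phase and every barrier as measured from the minimum at the reactant end of the path. The overall balance of the step comes to a 42.2 kcal/mol reaction energy at ωB97X-D/def2-SVP//B3LYP-D3(BJ)/def2-SVP in the gas phase, in free energy (low modes after Grimme, 1 atm), between the minima at the two ends of the path. The climb comes out as a barrier of 61.4 kcal/mol at ωB97X-D/def2-SVP//B3LYP-D3(BJ)/def2-SVP in the gas phase, in free energy (low modes after Grimme, 1 atm), above the minimum at the reactant end of the path. The blind forecast of 40.0 kcal/mol for the barrier in free energy (low modes after Grimme, 1 atm) above the minimum at the reactant end of the path at ωB97X-D/def2-SVP//B3LYP-D3(BJ)/def2-SVP in the gas phase lies 21.4 kcal/mol under the calculated value. On the same geometries the more reliable ωB97M-V/def2-TZVP puts this step's reaction energy about 4 kcal/mol lower than ωB97X-D/def2-SVP does, which would make it about +38 kcal/mol in free energy.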